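The groups at the reacting atoms can be read straight from the drawing of the reaction: `FC(F)(F)c1ccc(-[c:10]2[n:9][n:8][cH:3][n:7][n:1]2)cc1.C[C:4]#[CH:2]>>C[C:4]1=[CH:2][C@@H:3]2[N:8]=[N:9][C@@:10]1(c1ccc(C(F)(F)F)cc1)[N:1]=[N:7]2`. The step drawn here, read from left to right, is a Diels-Alder reaction of an azine with an alkyne. On the left stand two molecules. The azine is a tetrazine, a ring of six atoms, four of them nitrogen and two of them carbon. Its labelled atoms run C10, N9, N8, C3, N7, N1 and back to C10. C10 carries a phenyl ring, and that phenyl ring bears a trifluoromethyl group para to C10; C3 carries a hydrogen. Each of these carbons has two ring nitrogens as neighbours: N1 and N9 at C10, N7 and N8 at C3. The alkyne is propyne, with the triple bond C4-C2; C4 carries a methyl group and C2 a hydrogen. The two ring carbons of the azine carry different groups, and the two alkyne carbons carry different groups, so two pairings of the ends can be drawn. On the right stands a single bicyclic molecule, drawn with one of these pairings. Two bonds are new: C10-C4 joins the aryl-bearing carbon to the methyl-bearing carbon, and C3-C2 joins the two hydrogen-bearing carbons. No link between atoms is gone. C10 and C3 are now bridgeheads, joined by three bridges of two atoms each: C4 and C2, N9 and N8, N1 and N7. C10-N1, C10-N9, N7-C3 and N8-C3 drop to single bonds, while N1-N7 and N9-N8 rise to double bonds. C4-C2, a triple bond on the left, is a double bond on the right. C3 and C10 are drawn as stereocentres. Reaction energies are differences between the separate, relaxed molecules of the two sides; the comparison is of electronic energies in the gas phase; the geometries come from B3LYP-D3(BJ)/def2-SVP and stay the same at both levels. From M06-2X/def2-TZVP to ωB97M-V/def2-TZVP this step's reaction energy goes from -33.8 kcal/mol to -37.3 kcal/mol, a shift of -3.5 kcal/mol. Among the 182 steps counted for this class, the shift has its median at -3.1 kcal/mol; -4.0 kcal/mol to -2.2 kcal/mol holds eight of ten; this step is among those counted and lies inside that span. With a further step of this class in hand, the reaction energy at ωB97M-V/def2-TZVP is estimated as the one at M06-2X/def2-TZVP less 3.1 kcal/mol, give or take 0.9 kcal/mol, that span's farthest reach from its median; that margin is on the change of level alone. Worked on this step, -33.8 kcal/mol less 3.1 kcal/mol makes -36.9 kcal/mol, where ωB97M-V/def2-TZVP gives -37.3 kcal/mol, a gap of 0.4 kcal/mol, inside the margin; taken over unchanged, the value at M06-2X/def2-TZVP would lie 3.5 kcal/mol from the one at ωB97M-V/def2-TZVP.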